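Look at the two structures with me. The forecaster thought at once of two carbonyl groups adding across each other to close a ring of four atoms. It reasoned that two carbon-oxygen double bonds would be given up for two single bonds in a small ring, so the product should lie above the starting pair and the climb should be costly.

Who is who? In the names used from here on, partner A is `C[C:1](=[O:8])O`, which bears C1 and O8, and partner B is `N[C:5](=[O:7])O`, which bears C5 and O7. From the drawings you can read the changes yourself. C1-O7 forms and O8-C5 forms, and that closes the ring. C1-O8 drops to a single bond, and C5-O7 drops to a single bond.

Which new bond would be the tighter one at the saddle point? The forecaster reasoned that the amino group of partner B should push electron density onto O7. It thought that C1 should be the more electrophilic of the two carbons. It therefore expected C1-O7 to be close to a genuine bond at the transition state, while it expected O8-C5 to be still stretched. The forecaster argued that both carbonyl carbons would have to pyramidalize before the ring could close. It also reasoned that an endothermic step should have a transition state resembling the product, so it guessed a late one.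

Now to the calculation, geometry before energy. The saddle point it finds shows 1.58 Å for C1-O7 and 1.95 Å for O8-C5 at the transition state. For scale, the finished ring has C1-O7 at 1.43 Å at the product end of the path and O8-C5 at 1.46 Å.

How far have the bonds come? A word on terms: by bond order is meant the Wiberg bond order in the IAO basis, by charge the IAO charge, at B3LYP-D3(BJ)/def2-SVP. By that measure C1-O7 stands at 72% of its change in bond order at the transition state, and O8-C5 stands at 36% of its change in bond order. Averaged over the pair, the two forming bonds have made 54% of their change in bond order on average. Where does the charge go? The calculation finds that partner B has given up 0.23 e of charge at the transition state.

How high is the climb? You need the convention for that: energies are given in electronic energy at M06-2X/def2-TZVP//B3LYP-D3(BJ)/def2-SVP in the gas phase, unless something else is named, and a barrier is counted from the complex of the two partners. The calculation gives a barrier of 55.0 kcal/mol in electronic energy above the complex of the two partners at M06-2X/def2-TZVP//B3LYP-D3(BJ)/def2-SVP in the gas phase. For the step as a whole it gives a reaction energy of 37.2 kcal/mol in electronic energy between the minima at the two ends of the path at M06-2X/def2-TZVP//B3LYP-D3(BJ)/def2-SVP in the gas phase.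

Now take the guesses one at a time. On the bond from C1 to O7: the blind forecast of 1.70 Å for C1-O7 at the transition state came out 0.12 Å too long, which counts as a hit. On the other new bond: the forecast of 1.95 Å for O8-C5 came out exactly right, which counts as a hit. On the place of the saddle point along the path: the blind forecast that the transition state would be late does not hold: this is a central transition state. And on the energy: the blind forecast of 48.0 kcal/mol for the barrier in electronic energy above the complex of the two partners at M06-2X/def2-TZVP//B3LYP-D3(BJ)/def2-SVP in the gas phase came out 7.0 kcal/mol too low.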